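Student: Can you walk me along the path of this reaction, from the two reactants to the ring?

Tutor: Gladly. We begin with the drawing and with what sits on each reacting atom: `[N-:2]=[N+:3]=[O:9].COC(=O)C[C:8]#[C:7]C>>COC(=O)C[c:8]1[o:9][n:3][n:2][c:7]1C`.

Take the left side one molecule at a time. The first partner, `[N-:2]=[N+:3]=[O:9]`, is a chain of three atoms, N2, N3 and O9. N3 stands in the middle and carries the formal positive charge, while the end atom N2 carries the formal negative charge. O9, at the other end, has no formal charge and nothing else attached to it.

The second partner, `COC(=O)C[C:8]#[C:7]C`, has its triple bond between C7 and C8. C7 carries a methyl group. C8 carries a methylene group, and that methylene is joined to the carbonyl carbon of the ester group. The two ends of the triple bond therefore bear different groups, and the ester group stands one carbon away from C8.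

Now the right side, `COC(=O)C[c:8]1[o:9][n:3][n:2][c:7]1C`. Its ring has five atoms: C8, O9, N3, N2 and C7. Comparing the two sides, two bonds form, O9-C8 and N2-C7. N3 stays bonded to both O9 and N2, and C7 and C8 stay bonded to each other. The methyl group remains on C7, and the methylene with its ester group remains on C8.

The step drawn here, read from left to right, is a 1,3-dipolar cycloaddition of nitrous oxide to an alkyne.

For energies and distances we turn to the calculation. The setting, unless another is named: electronic energy, B3LYP-D3(BJ)/def2-SVP, the gas phase, with a barrier measured from the complex of the two partners. Charges are IAO charges and bond orders are Wiberg bond orders in the IAO basis. Along the path the bonds change in one stage.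

Now put your eye on O9-C8 and N2-C7: once 3% of the stretch of the path in which the bonds change lies behind, the electronic energy at B3LYP-D3(BJ)/def2-SVP in the gas phase has come to 21.5 kcal/mol above the complex of the two partners; O9-C8 measures 2.42 Å (bond order 0.07), N2-C7 measures 2.39 Å (0.08).

Where does the transition state lie? The transition state lies at 31% of the stretch of the path in which the bonds change.

How high does it stand? The calculation gives a barrier that comes to 29.3 kcal/mol above the complex of the two partners, in electronic energy at B3LYP-D3(BJ)/def2-SVP in the gas phase. Beside that value stands a barrier that comes to 33.1 kcal/mol above the complex of the two partners, in electronic energy at ωB97M-V/def2-TZVP//B3LYP-D3(BJ)/def2-SVP in the gas phase.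

How far have the two forming bonds come at that point? Early or late is judged here by the bond orders: on average the two forming bonds have come 26% of their way at the transition state (early under 40%, late over 60%), which makes it early; the place on the way, in per cent of the stretch, is a second measure.

Return to O9-C8 and N2-C7: once 97% of the stretch of the path in which the bonds change lies behind, the electronic energy at B3LYP-D3(BJ)/def2-SVP in the gas phase has come to 26.8 kcal/mol below the complex of the two partners; O9-C8 measures 1.43 Å (bond order 1.06), N2-C7 measures 1.41 Å (1.18).

The point at 97% of that stretch is not the path's end: its energy stands 11.7 kcal/mol above the minimum at the product end of the path. The calculation arrives at a -38.5 kcal/mol reaction energy between the minima at the two ends of the path, in electronic energy at B3LYP-D3(BJ)/def2-SVP in the gas phase.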